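In `[CH:6]#[N+:2][NH-:3].CN(C)C(=O)[CH:4]=[C:7](C)C>>CN(C)C(=O)[C@@H:4]1[CH:6]=[N:2][NH:3][C:7]1(C)C`, on the left, C6 carries one hydrogen and is bound to N2, and N3 at the other end of that chain also carries one hydrogen. N2 bears a positive formal charge and N3 a negative one. In the other molecule, C4 holds one hydrogen and the dimethylamide group, while C7 across the double bond holds two methyl groups.

As drawn, from left to right, this step is a 1,3-dipolar cycloaddition of a nitrile imine to an alkene.

Which bonds must change? Two bonds form, C6-C4 and N3-C7, and the product carries a ring of five atoms: C4, C6, N2, N3 and C7. C4-C7 drops to a single bond, and C6-N2 drops from a triple to a double bond.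

What might the climb to the saddle point cost? The forecaster reasoned that the unsubstituted nitrile imine would be very reactive, with a small orbital gap to the alkene. It expected the amide group to draw electron density from C4 and activate the double bond. It reasoned that the two methyl groups on C7 would slow the addition and partly cancel that activation. It expected the mixed character of the alkene to add to the barrier as well.

What should the whole step release? The forecaster reasoned that two strong sigma bonds would replace a carbon-carbon pi bond and the weak pi system of the dipole. It thought that C7 becoming quaternary would cost some energy back.

How high is the saddle point? One convention holds from here on: unless the sentence names something else, read every energy as electronic energy at ωB97M-V/def2-TZVP on geometries from B3LYP-D3(BJ)/def2-SVP in the gas phase and every barrier as measured from the separated molecules. The calculation finds a barrier of 8.3 kcal/mol above the separated molecules, in electronic energy at ωB97M-V/def2-TZVP//B3LYP-D3(BJ)/def2-SVP in the gas phase. The blind forecast of 11.0 kcal/mol for the barrier in electronic energy above the separated molecules at ωB97M-V/def2-TZVP//B3LYP-D3(BJ)/def2-SVP in the gas phase proved 2.7 kcal/mol too high.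

From where is that climb counted? The path has a second starting point, a complex of the two molecules at its reactant end. From there the step shows a barrier of 17.8 kcal/mol above the complex of the two partners, in electronic energy at ωB97M-V/def2-TZVP//B3LYP-D3(BJ)/def2-SVP in the gas phase. How far apart do the two zeros lie? Counted from the complex of the two partners the barrier in electronic energy at B3LYP-D3(BJ)/def2-SVP in the gas phase is 12.2 kcal/mol higher than counted from the separated molecules. Keep basis-set superposition in mind: with a double-zeta basis, partners that sit close use each other's basis functions, so the complex and the saddle point both come out a few kcal/mol too low relative to the separated molecules.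

What do other levels make of the same structures? One set of structures, the saddle point and the minima on both sides as optimised at B3LYP-D3(BJ)/def2-SVP, gives a barrier in electronic energy above the separated molecules in the gas phase of 4.6 kcal/mol at B3LYP-D3(BJ)/def2-SVP, 7.2 kcal/mol at M06-2X/6-311+G(d,p), 7.0 kcal/mol at PBE0-D3(BJ)/def2-TZVP, 7.6 kcal/mol at ωB97X-D/def2-SVP and 8.3 kcal/mol at ωB97M-V/def2-TZVP. Seen from the geometry's own level, set against B3LYP-D3(BJ)/def2-SVP, M06-2X/6-311+G(d,p)//B3LYP-D3(BJ)/def2-SVP raises the barrier, counted from the separated molecules, by 2.6 kcal/mol; both barriers are in electronic energy in the gas phase. In the same comparison, set against B3LYP-D3(BJ)/def2-SVP, PBE0-D3(BJ)/def2-TZVP//B3LYP-D3(BJ)/def2-SVP raises the barrier, counted from the separated molecules, by 2.4 kcal/mol; both barriers are in electronic energy in the gas phase. Likewise, set against B3LYP-D3(BJ)/def2-SVP, ωB97X-D/def2-SVP//B3LYP-D3(BJ)/def2-SVP raises the barrier, counted from the separated molecules, by 3.0 kcal/mol; both barriers are in electronic energy in the gas phase.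

Last comes the surrounding medium. The barrier, counted from the separated molecules, rises by 2.8 kcal/mol on the way from the gas phase into a conductor-like polarizable continuum model of acetonitrile, at B3LYP-D3(BJ)/def2-SVP, in electronic energy; the barrier, counted from the separated molecules, rises by 2.0 kcal/mol on the way from the gas phase into the SMD (solvation model based on density) continuum model of acetonitrile, at B3LYP-D3(BJ)/def2-SVP, in electronic energy. In the second solvent, the barrier, counted from the separated molecules, rises by 1.6 kcal/mol on the way from the gas phase into a conductor-like polarizable continuum model of toluene, at B3LYP-D3(BJ)/def2-SVP, in electronic energy; the barrier, counted from the separated molecules, moves by 0.9 kcal/mol on the way from the gas phase into the SMD (solvation model based on density) continuum model of toluene, at B3LYP-D3(BJ)/def2-SVP, in electronic energy: the two values count as about the same.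

Where does the step lead? The path ends with a reaction energy that comes to -53.4 kcal/mol between the minima at the two ends of the path, in electronic energy at ωB97M-V/def2-TZVP//B3LYP-D3(BJ)/def2-SVP in the gas phase. The step shows a reaction energy that comes to -44.8 kcal/mol between the minima at the two ends of the path, in electronic energy at B3LYP-D3(BJ)/def2-SVP in the gas phase. It also carries a reaction energy that comes to -66.7 kcal/mol between the separate, relaxed molecules of the two sides, in electronic energy at ωB97M-V/def2-TZVP//B3LYP-D3(BJ)/def2-SVP in the gas phase. The blind forecast of -48.0 kcal/mol for the reaction energy in electronic energy between the separate, relaxed molecules of the two sides at ωB97M-V/def2-TZVP//B3LYP-D3(BJ)/def2-SVP in the gas phase proved 18.7 kcal/mol too high.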